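The question is by what path the bridged azo compound `O=C(C1CC1)[C@@H]1C[C@@H:6]2[CH:4]=[N:1][C@H:3]1[N:7]=[N:2]2` loses dinitrogen, and how high the barrier of that step is.

C3 carries N7 of the azo bridge, the ring nitrogen N1 and the ring carbon that bears the cyclopropyl ketone. C6 carries N2 of the same bridge, C4 and a methylene group. C4 is joined to N1 by a double bond, and N7 is joined to N2 by a double bond. The products are `O=C(C1CC1)[C@H]1[CH:3]=[N:1][CH:4]=[CH:6]C1` and `[N:2]#[N:7]`. Two bonds break, C6-N2 and N7-C3. N2-N7 rises to a triple bond, C6-C4 rises to a double bond, C3-N1 rises to a double bond, and N1-C4 drops to a single bond.

From these structures one would expect the whole change to run as a single continuous event, with no intermediate on the way. The forecaster reasoned that the stability of dinitrogen and the gain of conjugation in the ring should make the step strongly exothermic, and that the transition state should therefore be early and resemble the reactant. The two bridge bonds should differ. The forecaster expected N7-C3 to lengthen ahead of C6-N2. It reasoned that the lone pair of N1 could push in at C3 as N7-C3 stretched. It thought that C6 would lack such a neighbour, and that its bond to N2 would have to wait for the double bond between C4 and N1 to shift. The forecaster judged that nitrogen loss should be easy here, and that the extra conjugation in the product should bring the barrier toward the lower part of the range it had in mind.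

Now the path itself, from the reactant end to the product end. What follows is electronic energy at B3LYP-D3(BJ)/def2-SVP in the gas phase wherever nothing else is named, with each barrier counted from the minimum at the reactant end of the path. Bond orders are Wiberg bond orders in the IAO basis and charges are IAO charges.

On the climb, the atoms to watch are the two bridge carbons, C3 and C6: at 26% of the stretch of the path in which the bonds change the electronic energy at B3LYP-D3(BJ)/def2-SVP in the gas phase is 7.8 kcal/mol above the minimum at the reactant end of the path, with C6-N2 at 1.84 Å (bond order 0.58), N7-C3 at 1.79 Å (0.60). Where does the transition state lie? The transition state comes at 27% of the stretch of the path in which the bonds change. The blind forecast that the transition state would be early holds: judged by how far the bond changes have come, the transition state is early.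

How high is that saddle point? The calculation places it at a barrier of 7.9 kcal/mol in electronic energy above the minimum at the reactant end of the path at B3LYP-D3(BJ)/def2-SVP in the gas phase. Beside it stands a barrier of 11.5 kcal/mol in electronic energy above the minimum at the reactant end of the path at ωB97M-V/def2-TZVP//B3LYP-D3(BJ)/def2-SVP in the gas phase. On the height of the climb, the blind forecast of 18.0 kcal/mol for the barrier in electronic energy above the minimum at the reactant end of the path at B3LYP-D3(BJ)/def2-SVP in the gas phase lies 10.1 kcal/mol over the calculated value. Over the whole path, the blind forecast that the path would run in one stage holds: the path runs in one stage.

Do the two bridge bonds change together or one after the other? At the transition state, C6-N2 and N7-C3 are about equally far along. C6-N2 is half changed at 33% of the stretch of the path in which the bonds change, and N7-C3 is half changed at 35% of that stretch. The blind forecast that N7-C3 would change before C6-N2 along the path stays open: the calculation does not settle it.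

What remains to look at is the product end of the stretch, with the same two bridge bonds in view: at 99% of the stretch of the path in which the bonds change the electronic energy at B3LYP-D3(BJ)/def2-SVP in the gas phase is 20.5 kcal/mol below the minimum at the reactant end of the path, with C6-N2 at 2.57 Å (bond order 0.05), N7-C3 at 2.46 Å (0.05).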